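We start with the bonds in `C[Si](C)(C)[C:8]1=[C:6](C)[CH2:1][N:9]=[N:3][CH2:7]1>>C[Si](C)(C)[C:8]([C:6](C)=[CH2:1])=[CH2:7].[N:3]#[N:9]`: C7-N3 and C1-N9 break. We walk round the ring of `C[C:6]1=[C:8]([Si](C)(C)C)[CH2:7][N:3]=[N:9][CH2:1]1` on the board: C8, C6, C1, N9, N3, C7, six atoms, with the trimethylsilyl group on C8 and the methyl group on C6. Along that ring, C7-C8 rises to a double bond, C6-C1 rises to a double bond, N9-N3 rises to a triple bond and C8-C6 drops to a single bond. The ring comes apart at two places, and we are left with two molecules, the diene `C=C(C)C(=C)[Si](C)(C)C` and `N#N`.

The step drawn here, read from left to right, is a retro-Diels-Alder loss of dinitrogen from a 3,6-dihydropyridazine to a diene.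

We optimise the saddle point and the minima on both sides at B3LYP-D3(BJ)/def2-SVP, and each other level is a single point on those geometries. How high does the saddle point stand above the ring? How much energy separates the two sides of the equation? And how far do these numbers differ from level to level on the very same structures?

The level is B3LYP-D3(BJ)/def2-SVP in the gas phase and the energies are given in electronic energy, unless something else is named; a barrier is counted from the reactant at its lowest located minimum. For this step the calculation finds a 12.1 kcal/mol barrier in electronic energy above the reactant at its lowest located minimum at B3LYP-D3(BJ)/def2-SVP in the gas phase. The balance of the whole step is a -27.3 kcal/mol reaction energy in electronic energy between the separate, relaxed molecules of the two sides at B3LYP-D3(BJ)/def2-SVP in the gas phase.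

Now we keep every geometry and take the other levels one after another. The single points come to an 11.5 kcal/mol barrier in electronic energy above the reactant at its lowest located minimum at B3LYP/6-31G(d)//B3LYP-D3(BJ)/def2-SVP in the gas phase. For the two sides of the equation we write down a -29.8 kcal/mol reaction energy in electronic energy between the separate, relaxed molecules of the two sides at B3LYP/6-31G(d)//B3LYP-D3(BJ)/def2-SVP in the gas phase. Going from B3LYP-D3(BJ)/def2-SVP to B3LYP/6-31G(d)//B3LYP-D3(BJ)/def2-SVP, in electronic energy in the gas phase, moves the barrier, counted from the reactant at its lowest located minimum, by 0.6 kcal/mol, which counts as about the same.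

On a new line of the board we have a 14.6 kcal/mol barrier in electronic energy above the reactant at its lowest located minimum at M06-2X/6-31G(d)//B3LYP-D3(BJ)/def2-SVP in the gas phase. The two sides come out at a -28.0 kcal/mol reaction energy in electronic energy between the separate, relaxed molecules of the two sides at M06-2X/6-31G(d)//B3LYP-D3(BJ)/def2-SVP in the gas phase. Going from B3LYP-D3(BJ)/def2-SVP to M06-2X/6-31G(d)//B3LYP-D3(BJ)/def2-SVP, in electronic energy in the gas phase, raises the barrier, counted from the reactant at its lowest located minimum, by 2.5 kcal/mol.

On the final line of our board we note an 18.1 kcal/mol barrier in electronic energy above the reactant at its lowest located minimum at ωB97X-D/def2-SVP//B3LYP-D3(BJ)/def2-SVP in the gas phase. Beside it we put a -25.5 kcal/mol reaction energy in electronic energy between the separate, relaxed molecules of the two sides at ωB97X-D/def2-SVP//B3LYP-D3(BJ)/def2-SVP in the gas phase. Going from B3LYP-D3(BJ)/def2-SVP to ωB97X-D/def2-SVP//B3LYP-D3(BJ)/def2-SVP, in electronic energy in the gas phase, raises the barrier, counted from the reactant at its lowest located minimum, by 6.0 kcal/mol. Outside that comparison, ωB97M-V/def2-TZVP, which benchmarks usually find more accurate, gives this step a reaction energy of -33.5 kcal/mol on the same geometries.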